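Two bonds have to break in `C[n:4]1[n:6][n:5][c:1](-c2ccc(-c3ccccc3)o2)[n:7]1>>C[N-:4][N+:7]#[C:1]c1ccc(-c2ccccc2)o1.[N:6]#[N:5]`: C1-N5 and N4-N6. As drawn, from left to right, this step is a loss of dinitrogen from a 2-substituted tetrazole to a nitrile imine. What are you looking at on the left? A five-membered ring of four nitrogens and one carbon, running N4, N6, N5, C1, N7 and closing back on N4. What sits on that ring? N4 carries a methyl group, and C1 carries a furan ring, attached through the furan carbon next to the oxygen; the other carbon next to that oxygen bears a phenyl group. N5 and N6 carry no substituent. How many bonds must you make between atoms that are not yet joined? None: every pair bonded on the right is already bonded on the left. Where do the two cuts put you? Cutting C1-N5 and N4-N6 frees the neighbouring pair N5 and N6, drawn on the right as dinitrogen, with a triple bond N6-N5. The other product is an open chain: the methyl group on N4, N4 on N7, N7 on C1, and C1 on the furan. C1-N7 is drawn there as a triple bond, and C1 has two neighbours, N7 and the furan carbon. What about formal charges? The drawing puts a negative charge on N4 and a positive charge on N7.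

As its zero a barrier has the reactant at its lowest located minimum; the level is B3LYP-D3(BJ)/def2-SVP throughout, and the kind of energy is electronic; nothing was optimised in a solvent model: the gas-phase geometries are kept, and the energy in such a model is computed on them as they are. For this step the calculation gives a barrier of 43.5 kcal/mol in the gas phase and of 46.9 kcal/mol in a conductor-like polarizable continuum model of acetonitrile; that makes a shift of +3.4 kcal/mol. Among the steps counted for the class, 274 in all, the shifts centre on a median of +3.0 kcal/mol, with eight of ten inside +1.0 kcal/mol to +3.6 kcal/mol; this step belongs to those counted and lies within that span. If a further step of this class is in question, add 3.0 kcal/mol to the value in the gas phase, and the result estimates that step's barrier in the conductor-like model of acetonitrile, in most cases within 2.0 kcal/mol, the span's greatest distance from the median; no error of a continuum model is in that margin, only the spread of the shift; the margin of this class is larger than half of its median shift (2.0 kcal/mol against 3.0 kcal/mol): in eight of ten counted steps the barrier shifts the same way, by +1.0 kcal/mol at one end and +3.6 kcal/mol at the other. On the present step 43.5 kcal/mol plus 3.0 kcal/mol comes out at 46.5 kcal/mol; the calculation in the conductor-like model of acetonitrile gives 46.9 kcal/mol, and that leaves 0.4 kcal/mol, inside the margin; without the 3.0 kcal/mol of the rule the gap is 3.4 kcal/mol.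

How often such an estimate holds was counted on some computed cases of the class; for further cases it may hold less often.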